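`CCC[C:1]1=[C:8](OC)[CH2:5][C:6](=O)[O:4][CH2:2]1>>CCC[C:1]([C:8](OC)=[CH2:5])=[CH2:2].O=[C:6]=[O:4]`

`CO[C:8]1=[C:1](C2CCC2)[CH2:2][O:4][C:6](=O)[CH2:5]1>>CO[C:8]([C:1](C1CCC1)=[CH2:2])=[CH2:5].O=[C:6]=[O:4]`

The two reactions shown share their class: either one, taken from left to right as drawn, is a retro-hetero-Diels-Alder loss of carbon dioxide from a 3,6-dihydro-2-pyranone to a diene.

The propyl member and the cyclobutyl member share one six-membered ring on the left-hand side: C1, C8, C5, C6, O4 and C2 in ring order, with a methoxy group on C8 and a carbonyl oxygen on C6. The ring's carbon-carbon double bond joins C1 and C8, and C5 and C2 are methylene carbons. The right-hand side of each reaction holds two molecules: a diene and carbon dioxide, the latter made up of C6, O4 and the carbonyl oxygen. The C5-C6 bond breaks and the C2-O4 bond breaks, and the ring is gone. C5-C8 rises to a double bond, C1-C2 rises to a double bond and O4-C6 rises to a double bond, while C8-C1 drops to a single bond. The one group that is changed is the substituent on C1: the propyl member has a propyl group, bound through its methylene end, and the cyclobutyl member a cyclobutyl group, bound through a carbon of its four-membered ring. On the left-hand side this group stands on C1, an atom whose bonds change. On the right-hand side it stands on the same atom, now an inner carbon of the diene.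

At neither level is a structure relaxed again: reactants and products stand as optimised at B3LYP-D3(BJ)/def2-SVP; reaction energies are ranked with their signs, the more negative being the lower, and not ranked at 1.0 kcal/mol or less apart; a reaction energy is, for both members, the difference between the separate, relaxed molecules of the two sides, left-hand side subtracted from right-hand side; neither the kind of energy nor the medium changes: each number is an electronic reaction energy in the gas phase. At M06-2X/def2-TZVP the propyl member shows a reaction energy of -1.3 kcal/mol, the cyclobutyl member one of -2.5 kcal/mol; the difference comes to 1.2 kcal/mol, and the lower value belongs to the cyclobutyl member. The reaction energies at ωB97M-V/def2-TZVP are -0.8 kcal/mol (the propyl member) and -1.9 kcal/mol (the cyclobutyl member); the two differ by 1.1 kcal/mol, with the cyclobutyl member the lower. On paper, the cyclobutyl member's reaction forwards and the propyl member's backwards add up to an exchange, whose energy is the cyclobutyl member's reaction energy less the propyl member's. From M06-2X/def2-TZVP to ωB97M-V/def2-TZVP, +0.5 kcal/mol is the shift of the propyl member's reaction energy and +0.6 kcal/mol that of the cyclobutyl member's: the difference goes from -1.2 kcal/mol to -1.1 kcal/mol, a change of 0.1 kcal/mol. For this class the count runs over 387 pairs, which draw on 306 reactions: by size, reaction energies shift by 0.3 kcal/mol in the median and differences change by 0.3 kcal/mol; eight in ten differences change by no more than 0.6 kcal/mol; ranking is possible at M06-2X/def2-TZVP for 272 pairs: at ωB97M-V/def2-TZVP the ranking comes out the same in 255, opposite in none, too close to call in 17; that count includes this pair. For one more pair from the class, carry the difference at M06-2X/def2-TZVP over unchanged; eight times out of ten the difference at ωB97M-V/def2-TZVP lies within 0.6 kcal/mol of that; the ranking is kept in 255 of 272 ranked pairs; in this class one reaction energy alone shifts no more than a difference changes: 0.3 kcal/mol against 0.3 kcal/mol in the median; whether either level is right in itself, these counts do not say. The rule, applied to this pair, misses by 0.1 kcal/mol, within the 0.6 kcal/mol allowed; and the cyclobutyl member keeps the lower reaction energy from M06-2X/def2-TZVP to ωB97M-V/def2-TZVP.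

How often such an estimate holds was counted on some computed cases of the class; for further cases it may hold less often.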